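The forecaster's first thought on seeing `NC(=O)COc1[c:1](OC)[cH:2][c:7](/C=C2/C(N(c3ccccc3)/C(=N/c3ccccc3)S2)=O)cc1Cl.[CH3:8]>>c1ccccc1N1C(/C(=C/[C:7]2=CC(Cl)=C(OCC(=O)N)[C:1]([C@H:2]2[CH3:8])OC)S/C1=N\c1ccccc1)=O` was that a strong new carbon-carbon sigma bond should outweigh the loss of the ring's aromatic character. The step is an attack of a small carbon radical on a carbon of a six-membered aromatic ring. The forecaster pictured a ring radical with spin on C1, on C7 and on the chlorine-bearing carbon para to C2. Spin at C7 was thought to spread through the benzylidene double bond towards the carbonyl and sulfur of the heterocycle. The forecaster reasoned that this extended conjugation should lower the electronic barrier below that of plain benzene. It judged that the methoxy group on C1 and the chlorine should add further stabilisation. The forecaster assumed that a methyl group arriving roughly perpendicular to the ring would pay only a small price at a carbon bearing hydrogen. The forecaster judged polar effects to be minor for a nearly neutral methyl radical. The forecaster argued that joining two separated species into one should cost free energy through lost translational and rotational entropy. It reasoned that the free-energy barrier would be almost entirely entropic in origin. The forecaster inferred an early transition state, and it expected the forming bond C2-C8 to remain long.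

In the product as drawn, C2 carries its hydrogen and the new methyl group, while C1 carries the methoxy group and the radical centre. C2-C8 forms, and C1-C2 and C2-C7 each drop to a single bond.

For the energies, gas-phase free energy (low modes after Grimme, 298 K, 1 atm) is meant, measured from the separate molecules. OrbMol v2 (a neural network potential) gave both energies and geometries. The calculation assigns the step a 16.2 kcal/mol barrier. The blind guess of 15.0 kcal/mol for the barrier lies 1.2 kcal/mol under the calculated value. The two sides of the step differ by a -9.4 kcal/mol reaction energy, between the separate, relaxed molecules of the two sides. The path began from a single starting conformer.

Next in view are the two ring bonds around the carbon under attack. The substrate shows C1-C2 measuring 1.38 Å at the path's reactant end and C2-C7 measuring 1.40 Å at the start of the path. Beside these stand C1-C2 measuring 1.41 Å at the saddle point and C2-C7 measuring 1.42 Å in the transition structure. The same pair then has C1-C2 measuring 1.50 Å in the path's last minimum and C2-C7 measuring 1.50 Å at the product end of the path. The new bond gives C2-C8 at 1.55 Å at the product end of the path and C2-C8 measuring 2.25 Å at the saddle. The guess of 2.31 Å for C2-C8 is 0.06 Å longer than the calculated value. The potential imitates ωB97M-V/def2-TZVPD. To agree with DFT on like steps, the energy of the separated reactants was raised by four tenths of a kcal/mol.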